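`CN(C)[C:7](=[CH2:8])[O:2][CH2:4]/[CH:3]=[CH:9]/[N+](=O)[O-]`

Ring first: at the saddle point the reacting atoms O2, C7, C8, C9, C3 and C4 close a ring of six atoms, and its shape is a boat. The starting molecule is `CN(C)[C:7](=[CH2:8])[O:2][CH2:4]/[CH:3]=[CH:9]/[N+](=O)[O-]`, and I trace the chain through it atom by atom. O2 links C7 to the methylene C4. C7 carries the dimethylamino group and is double-bonded to the terminal methylene C8. On the allyl side, C4 is joined to C3, C3 is double-bonded to C9, and C9 bears the nitro group.

The bookkeeping from the drawn structures goes like this. C8-C9 forms. O2-C4 breaks. C7-O2 rises to a double bond, which gives the amide carbonyl of the product. C4-C3 rises to a double bond, which gives the vinyl group. C8-C7 drops to a single bond, and C3-C9 drops to a single bond. The product is `CN(C)[C:7]([CH2:8][C@@H:9]([N+](=O)[O-])[CH:3]=[CH2:4])=[O:2]`, with the nitro group now on a stereocentre, C9, next to the new bond.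

The saddle point and the minima on both sides were optimised at B3LYP-D3(BJ)/def2-SVP; the two other levels are single points on those structures. Convention for these notes: barriers are counted from the reactant at its lowest located minimum; unless something else is named they are given in electronic energy, in the gas phase, at B3LYP-D3(BJ)/def2-SVP.

What is open for me: how far does the barrier of this step differ when the level is changed? Which way does each shift go? What do the reaction energies look like at the three levels?

Shifts before absolute values. For the first of the other levels, set against B3LYP-D3(BJ)/def2-SVP, M06-2X/6-31G(d)//B3LYP-D3(BJ)/def2-SVP raises the barrier, counted from the reactant at its lowest located minimum, by 6.0 kcal/mol, both in electronic energy in the gas phase. For the second, set against B3LYP-D3(BJ)/def2-SVP, PBE0-D3(BJ)/def2-SVP//B3LYP-D3(BJ)/def2-SVP raises the barrier, counted from the reactant at its lowest located minimum, by 2.7 kcal/mol, both in electronic energy in the gas phase.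

Now the barriers themselves, same order of levels: keeping the structures of the saddle point and of the minima on both sides as B3LYP-D3(BJ)/def2-SVP gave them, the barrier in electronic energy above the reactant at its lowest located minimum in the gas phase is 20.2 kcal/mol at B3LYP-D3(BJ)/def2-SVP, 26.2 kcal/mol at M06-2X/6-31G(d) and 22.9 kcal/mol at PBE0-D3(BJ)/def2-SVP.

Reaction energies get their own paragraph. At the geometry's own level the calculation finds a -33.5 kcal/mol reaction energy in electronic energy between the separate, relaxed molecules of the two sides at B3LYP-D3(BJ)/def2-SVP in the gas phase. The next single point yields a -33.3 kcal/mol reaction energy in electronic energy between the separate, relaxed molecules of the two sides at M06-2X/6-31G(d)//B3LYP-D3(BJ)/def2-SVP in the gas phase. The remaining one comes out as a -34.7 kcal/mol reaction energy in electronic energy between the separate, relaxed molecules of the two sides at PBE0-D3(BJ)/def2-SVP//B3LYP-D3(BJ)/def2-SVP in the gas phase.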